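In `C[C:5](C)=[N+:9](Cc1ccccc1)[BH3-:6]>>C[CH:5](C)[N:9](Cc1ccccc1)[BH2:6]` one bond has to be made and one has to go: H6-C5 forms and B6-H6 breaks. On the left, H6 is bonded to B6, which carries the formal minus charge and is bonded to N9. N9 carries the formal plus charge and the benzyl group. C5 bears two methyl groups and is double-bonded to N9. On the right, the former H6 is bonded to C5, C5-N9 drops to a single bond, and the drawing shows no formal charges. As drawn, from left to right, this step is a hydride shift from boron to carbon in the Lewis adduct of a borane and an imine. The step starts from the Lewis adduct of the borane and the imine, and the B-N bond stays; this calculation treats that adduct alone, in the gas phase.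

A chemist planning around this step has plain questions. How high is the barrier for moving H6 from B6 to C5? How much does that number differ from one level of theory to the next? What separates the two ends of the step in energy? The saddle point and the minima on both sides were optimised at B3LYP-D3(BJ)/def2-SVP in the gas phase, and every other level here is a single point on those structures. Throughout, energies are given in electronic energy at B3LYP-D3(BJ)/def2-SVP in the gas phase, unless something else is named, and a barrier is counted from the reactant at its lowest located minimum.

The step needs a 27.2 kcal/mol barrier in electronic energy above the reactant at its lowest located minimum at B3LYP-D3(BJ)/def2-SVP in the gas phase. With the dispersion term left off, the saddle point stands at a 27.0 kcal/mol barrier in electronic energy above the reactant at its lowest located minimum at B3LYP/def2-SVP//B3LYP-D3(BJ)/def2-SVP in the gas phase. Keeping the dispersion term and changing the basis set gives a 27.1 kcal/mol barrier in electronic energy above the reactant at its lowest located minimum at B3LYP-D3(BJ)/def2-TZVP//B3LYP-D3(BJ)/def2-SVP in the gas phase. Next in the row comes a 25.7 kcal/mol barrier in electronic energy above the reactant at its lowest located minimum at M06-2X/def2-TZVP//B3LYP-D3(BJ)/def2-SVP in the gas phase. Then comes a 25.5 kcal/mol barrier in electronic energy above the reactant at its lowest located minimum at ωB97M-V/def2-TZVP//B3LYP-D3(BJ)/def2-SVP in the gas phase. The last level returns to the basis set of the geometry and gives a 26.1 kcal/mol barrier in electronic energy above the reactant at its lowest located minimum at ωB97X-D/def2-SVP//B3LYP-D3(BJ)/def2-SVP in the gas phase.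

Now the two ends of the step. The starting point is a reaction energy of -23.1 kcal/mol in electronic energy between the separate, relaxed molecules of the two sides at B3LYP-D3(BJ)/def2-SVP in the gas phase. In the same order of levels come a reaction energy of -23.6 kcal/mol in electronic energy between the separate, relaxed molecules of the two sides at B3LYP/def2-SVP//B3LYP-D3(BJ)/def2-SVP in the gas phase and a reaction energy of -21.9 kcal/mol in electronic energy between the separate, relaxed molecules of the two sides at B3LYP-D3(BJ)/def2-TZVP//B3LYP-D3(BJ)/def2-SVP in the gas phase. The row goes on with a reaction energy of -24.0 kcal/mol in electronic energy between the separate, relaxed molecules of the two sides at M06-2X/def2-TZVP//B3LYP-D3(BJ)/def2-SVP in the gas phase and a reaction energy of -23.2 kcal/mol in electronic energy between the separate, relaxed molecules of the two sides at ωB97M-V/def2-TZVP//B3LYP-D3(BJ)/def2-SVP in the gas phase. It closes with a reaction energy of -25.1 kcal/mol in electronic energy between the separate, relaxed molecules of the two sides at ωB97X-D/def2-SVP//B3LYP-D3(BJ)/def2-SVP in the gas phase.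

Now each level against the level of the geometry, in the same order. For the dispersion term, at B3LYP-D3(BJ)/def2-SVP, in electronic energy, the D3(BJ) dispersion term moves the barrier, counted from the reactant at its lowest located minimum, by 0.2 kcal/mol, which counts as about the same. For the change of basis set, going from B3LYP-D3(BJ)/def2-SVP to B3LYP-D3(BJ)/def2-TZVP//B3LYP-D3(BJ)/def2-SVP, in electronic energy in the gas phase, moves the barrier, counted from the reactant at its lowest located minimum, by 0.1 kcal/mol, which counts as about the same. For the next level, going from B3LYP-D3(BJ)/def2-SVP to M06-2X/def2-TZVP//B3LYP-D3(BJ)/def2-SVP, in electronic energy in the gas phase, lowers the barrier, counted from the reactant at its lowest located minimum, by 1.5 kcal/mol. For the one after it, going from B3LYP-D3(BJ)/def2-SVP to ωB97M-V/def2-TZVP//B3LYP-D3(BJ)/def2-SVP, in electronic energy in the gas phase, lowers the barrier, counted from the reactant at its lowest located minimum, by 1.7 kcal/mol. And for the last, going from B3LYP-D3(BJ)/def2-SVP to ωB97X-D/def2-SVP//B3LYP-D3(BJ)/def2-SVP, in electronic energy in the gas phase, lowers the barrier, counted from the reactant at its lowest located minimum, by 1.1 kcal/mol.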